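`CC[CH:8]=[N+:3]=[N-:1].C[C:4]#[C:2]c1ccccn1`

Five atoms make up the ring in which the bonds change in this case: C8, N3, N1, C2 and C4. Three of them come from the diazo compound and two from the alkyne, as the labelled reaction makes plain: `CC[CH:8]=[N+:3]=[N-:1].C[C:4]#[C:2]c1ccccn1>>CC[C@@H:8]1[N:3]=[N:1][C:2](c2ccccn2)=[C:4]1C`. The step drawn here, read from left to right, is a 1,3-dipolar cycloaddition of a diazo compound to an alkyne.

In the diazo compound `CC[CH:8]=[N+:3]=[N-:1]`, C8 carries an ethyl group and one hydrogen and is joined to N3, the central nitrogen. N1 is the terminal nitrogen. N3 carries a formal positive charge and N1 a formal negative one. In the alkyne `C[C:4]#[C:2]c1ccccn1`, C4 carries a methyl group and C2 carries a pyridine ring, attached through the ring carbon next to the ring nitrogen.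

The product `CC[C@@H:8]1[N:3]=[N:1][C:2](c2ccccn2)=[C:4]1C` holds a five-membered ring with two adjacent nitrogen atoms. Two bonds form, C8-C4 and N1-C2. C8-N3 drops to a single bond. C4-C2, a triple bond in the alkyne, is a double bond in the product. N3-N1 is drawn as a double bond on both sides of the arrow. The formal charges of the diazo group are gone in the product, and N1 and N3 bear no substituent there. The ethyl group stays on C8, the methyl group on C4 and the pyridine ring on C2, so the substituents of the new ring stand on these three carbon atoms.

For this step, unless something else is named, an energy here is an electronic energy at B3LYP-D3(BJ)/def2-SVP in the gas phase and a barrier is counted from the complex of the two partners. Throughout, the bond orders are of Wiberg's kind, in the IAO basis and the charges are IAO charges.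

Where, in the stretch that makes C8-C4 and N1-C2, does the transition state lie? 29% of the stretch of the path in which the bonds change lies before the transition state. How high does it stand? The calculation finds a 19.3 kcal/mol barrier in electronic energy above the complex of the two partners at B3LYP-D3(BJ)/def2-SVP in the gas phase. Beside it stands a 20.5 kcal/mol barrier in electronic energy above the complex of the two partners at ωB97M-V/def2-TZVP//B3LYP-D3(BJ)/def2-SVP in the gas phase. And what position does the transition state take when counted in bond order? At the transition state the two forming bonds stand, on average, at 25% of their change in bond order; under 40% counts as early and over 60% as late, so it is early; the per cent of the stretch measures something else, the place on the way.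

Do C8-C4 and N1-C2 change together, or one after the other? Along the path C8-C4 changes before N1-C2. The path runs in one stage.

The atoms to watch next are the two pairs that become bonded, C8 with C4 and N1 with C2. For these two bonds, the point at 49% of the stretch of the path in which the bonds change has an electronic energy at B3LYP-D3(BJ)/def2-SVP in the gas phase of 11.8 kcal/mol above the complex of the two partners, with 1.90 Å for C8-C4 (bond order 0.67), 2.25 Å for N1-C2 (0.42).

Turning again to C8-C4 and N1-C2, the point at 96% of that stretch has an energy of -30.6 kcal/mol, with 1.54 Å for C8-C4 (bond order 0.98), 1.58 Å for N1-C2 (0.96). At 96% of that stretch the path is not yet at its end: the energy there lies 22.0 kcal/mol above the minimum at the product end of the path. The step carries a reaction energy that comes to -52.6 kcal/mol in electronic energy between the minima at the two ends of the path at B3LYP-D3(BJ)/def2-SVP in the gas phase.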